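`CO[c:3]1o[cH:8][cH:4][cH:6]1.COC(=O)OC[CH:9]=[O:5]`

Note to self, furan series. In every member the varied group sits directly on a reacting atom: it is bonded to C3, the ring carbon that takes up the aldehyde oxygen O5. C3 has the furan oxygen and C6 as ring neighbours, and those stay the same from member to member. The other carbon beside the furan oxygen, C8, carries only a hydrogen in all six. On the aldehyde side, C9 carries a hydrogen and the methylene arm with the carbonate, and O5 is the carbonyl oxygen.

The methoxy case as drawn, with its labels: `CO[c:3]1o[cH:8][cH:4][cH:6]1.COC(=O)OC[CH:9]=[O:5]>>COC(=O)OC[C@@H:9]1[C@@H:8]2O[C@@:3](OC)([CH:6]=[CH:4]2)[O:5]1`.

Reading that drawing: two bonds form, C8-C9 and C3-O5, and they join the two ring carbons beside the furan oxygen to the two ends of the carbonyl. C9-O5 drops to a single bond and C4-C6 rises to a double bond. C3 then sits bonded to the furan oxygen, to O5, to C6 and to the varied group, and the furan oxygen bridges C3 and C8 in the bicyclic product. At the transition state the reacting atoms C3, C6, C4, C8, C9 and O5 form a ring of six atoms in each member.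

The aldehyde partner is the same throughout: `COC(=O)OCC=O`. The six furans, in the order I want to keep them, are `COc1ccco1` (methoxy), `Clc1ccco1` (chloro), `CSc1ccco1` (methylthio), `CC(=O)Nc1ccco1` (acetamido), `Brc1ccco1` (bromo) and `CCc1ccco1` (ethyl).

Sorting them by the atom bonded to C3 gives five groups. Oxygen stands there in the methoxy member, and a halogen in the chloro and bromo members. Sulfur stands there in the methylthio member, and carbon in the ethyl member. Nitrogen stands there in the acetamido member, and that nitrogen also carries an acyl group and a hydrogen.

The forecaster reasoned that positive character would build up on the furan, above all at C3. A group that eases that charge should bring the barrier down, and a group that drains the ring should push it up. The forecaster expected that the methoxy group would give the lowest barrier because it should be the strongest donor right at C3. The forecaster reasoned that the acetamido group would come next because the acyl group should only weaken the lone pair on nitrogen. The methylthio group was thought to follow, since a sulfur lone pair should help less than one on oxygen or nitrogen. The ethyl group would be only a weak donor and should sit above those three. The halogens should drain electron density from the ring, and the forecaster reasoned that bromine would do so somewhat less than chlorine, which would leave chloro with the highest barrier of the six.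

Now the calculation. The setting, unless another is named: electronic energy, ωB97M-V/def2-TZVP//B3LYP-D3(BJ)/def2-SVP, the gas phase, with a barrier measured from the separated molecules. Each member's transition state is the exo one; the endo paths are not compared here.

The blind forecast that the barriers would rise in the order the methoxy member, the acetamido member, the methylthio member, the ethyl member, the bromo member and the chloro member holds as far as the calculation tells them apart: in rising order of the barrier in electronic energy above the separated molecules at ωB97M-V/def2-TZVP//B3LYP-D3(BJ)/def2-SVP in the gas phase: the methoxy member, 12.5 kcal/mol; the acetamido member, 14.6 kcal/mol; the methylthio member, 18.2 kcal/mol, and the ethyl member, 18.9 kcal/mol, about the same; the chloro member, 21.3 kcal/mol, and the bromo member, 21.9 kcal/mol, about the same.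

Across the six, the calculation gives a range of 9.4 kcal/mol between the lowest and the highest value of the barrier in electronic energy above the separated molecules at ωB97M-V/def2-TZVP//B3LYP-D3(BJ)/def2-SVP in the gas phase in the series.

Next quantity: the energy of the whole reaction. In rising order of the reaction energy in electronic energy between the separate, relaxed molecules of the two sides at ωB97M-V/def2-TZVP//B3LYP-D3(BJ)/def2-SVP in the gas phase: the methoxy member, -8.4 kcal/mol; the acetamido member, -5.3 kcal/mol; the ethyl member, -3.8 kcal/mol, and the chloro member, -3.3 kcal/mol, and the bromo member, -2.8 kcal/mol, about the same; the methylthio member, -1.5 kcal/mol.

Does the reaction energy go along with the barrier?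

Among the six members, in nine of the eleven pairs that differ in both, the lower barrier in electronic energy above the separated molecules at ωB97M-V/def2-TZVP//B3LYP-D3(BJ)/def2-SVP in the gas phase goes with the lower reaction energy between the separate, relaxed molecules of the two sides, in the other two with the higher; in two further pairs the barrier differs though the reaction energy does not.

On to the transition states. Charges are IAO charges and bond orders are Wiberg bond orders in the IAO basis, at B3LYP-D3(BJ)/def2-SVP. The transition state is central in all six members.

Now the distance at the substituted carbon. In rising order of the length of C3-O5 at the transition state: the bromo member, 2.05 Å, and the chloro member, 2.05 Å, and the ethyl member, 2.05 Å, about the same; the methylthio member, 2.13 Å; the methoxy member, 2.19 Å; the acetamido member, 2.24 Å.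

Does the C3-O5 distance go along with the barrier?

Among the six members, in ten of the eleven pairs that differ in both, the lower barrier in electronic energy above the separated molecules at ωB97M-V/def2-TZVP//B3LYP-D3(BJ)/def2-SVP in the gas phase goes with the longer C3-O5 distance at the transition state, in the other one with the shorter; in two further pairs the barrier differs though that distance does not.

Now the charge on C3. In rising order of the charge on C3 at the transition state: the methylthio member, 0.17 e; the bromo member, 0.21 e; the chloro member, 0.27 e; the ethyl member, 0.32 e; the acetamido member, 0.41 e; the methoxy member, 0.48 e.

Does that charge go along with the barrier?

Among the six members, in eleven of the thirteen pairs that differ in both, the lower barrier in electronic energy above the separated molecules at ωB97M-V/def2-TZVP//B3LYP-D3(BJ)/def2-SVP in the gas phase goes with the more positive charge on C3 at the transition state, in the other two with the less positive.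

O5, the atom on the other side of that contact, has its own charges to note down. In rising order of the charge on O5 at the transition state: the acetamido member, -0.60 e; the methoxy member, -0.57 e, and the methylthio member, -0.55 e, about the same; the ethyl member, -0.51 e, and the bromo member, -0.50 e, and the chloro member, -0.50 e, about the same.

That leaves the carbon-carbon contact, for three members with different atoms on C3. The optimised structures have C8-C9 at 1.82 Å at the transition state of the methoxy member, C8-C9 at 1.75 Å at the transition state of the acetamido member and C8-C9 at 1.86 Å at the transition state of the ethyl member.

For the two bonds within a single member, at the transition state of the methoxy member, C3-O5 is less advanced than C8-C9. Likewise, at the transition state of the ethyl member, C8-C9 is further along than C3-O5.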